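`Fc1ccc([C:2]#[N+:7][O-:1])cc1.CS[C:9]#[CH:3]>>CS[c:9]1[c:2](-c2ccc(F)cc2)[n:7][o:1][cH:3]1`

`Fc1ccc([C:2]#[N+:7][O-:1])cc1.C[C:9]#[CH:3]>>C[c:9]1[c:2](-c2ccc(F)cc2)[n:7][o:1][cH:3]1`

Taken from left to right as drawn, the one reaction is a 1,3-dipolar cycloaddition of a nitrile oxide to an alkyne and so is the other.

One group separates the two reactions: the methylthio member has a methylthio group on C9, bonded through its sulfur atom, where the methyl member has a methyl group. On the left-hand side of each stand two molecules. One is common to both, a nitrile oxide with a fluorophenyl ring on C2, a triple bond C2-N7, a positive formal charge on N7 and a negative one on O1. The other is a terminal alkyne, with C9 triple-bonded to C3 and a hydrogen on C3. On the right-hand side of each stands one molecule, with a ring of five atoms running C9, C2, N7, O1, C3. Its new bonds are C2-C9 and O1-C3. C2-N7 and C9-C3, drawn as triple bonds on the left-hand side, stand as ring bonds on the right-hand side, and the formal charges on N7 and O1 are gone. No pair of bonded atoms is parted. The changed group sits directly on C9, an atom whose bonds change: on the left-hand side this is an alkyne carbon, on the right-hand side a ring carbon between C3 and C2, the atom bearing the fluorophenyl ring.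

For both members the reaction energy is taken between the separate, relaxed molecules of the two sides, right-hand side less left-hand side; lower means further towards the negative; at 1.0 kcal/mol or less apart, two reaction energies are too close to call; reactants and products keep the structures optimised at B3LYP-D3(BJ)/def2-SVP, at whichever level their energy is computed; the reaction energies compared are electronic ones, for the gas phase.

At B3LYP/def2-SVP, -72.2 kcal/mol is computed as the reaction energy of the methylthio member, -71.6 kcal/mol as that of the methyl member; neither is named as the lower, since 0.6 kcal/mol is too close to call.

The methylthio member's reaction energy at B3LYP-D3(BJ)/def2-SVP amounts to -80.4 kcal/mol, the methyl member's to -78.0 kcal/mol; the two differ by 2.4 kcal/mol, with the methylthio member the lower.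

The difference, the methyl member's reaction energy less the methylthio member's, is what a formal exchange would cost or give: the methyl member's reaction forwards together with the methylthio member's backwards.

Putting B3LYP-D3(BJ)/def2-SVP in place of B3LYP/def2-SVP shifts the methylthio member's reaction energy by -8.2 kcal/mol and the methyl member's by -6.4 kcal/mol: the difference goes from +0.6 kcal/mol to +2.4 kcal/mol, a change of 1.8 kcal/mol.

The count for this class covers 101 pairs built from 82 reactions: 0.4 kcal/mol is the median size of a difference's change, 6.1 kcal/mol that of a reaction energy's shift; in eight pairs out of ten the change is 1.1 kcal/mol or less; 61 pairs can be ranked at B3LYP/def2-SVP, and at B3LYP-D3(BJ)/def2-SVP the ranking is unchanged in 53, reversed in none and lost, as too close, in 8; this pair was itself counted.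

If a further pair from the class is to be judged, the difference at B3LYP/def2-SVP serves as the estimate at B3LYP-D3(BJ)/def2-SVP, to within 1.1 kcal/mol eight times out of ten; the lower member stays the lower in 53 of 61 pairs that can be ranked; one reaction energy alone shifts by 6.1 kcal/mol in the median, at least double the 0.4 kcal/mol of a difference; what is measured is the change of level, not the error of either level.

This pair: a change of 1.8 kcal/mol in the difference, outside the 1.1 kcal/mol that covers eight pairs in ten; the call is too close at B3LYP/def2-SVP; at B3LYP-D3(BJ)/def2-SVP the lower reaction energy belongs to the methylthio member.

How often such an estimate holds was counted on some computed cases of the class; for further cases it may hold less often.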